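The ring of atoms in which the bonds change is the thing to establish, and the drawing has to supply it: `C/[CH:8]=[CH:9]/[CH:1]=[CH2:5].CCC/[CH:2]=[N:4]/C>>CCC[C@@H:2]1[CH2:5][CH:1]=[CH:9][C@H:8](C)[N:4]1C`. The step drawn here, read from left to right, is a hetero-Diels-Alder reaction of a diene with a heterodienophile. At the saddle point, which is endo, the reacting atoms form a ring of six atoms: C5, C1, C9 and C8 from `[CH2:5]=[CH:1]/[CH:9]=[CH:8]/C`, C2 and N4 from `CCC/[CH:2]=[N:4]/C`. Which bonds have to change between the two sides? C5-C2 forms and C8-N4 forms. C1-C9 rises to a double bond, C5-C1 drops to a single bond, C9-C8 drops to a single bond, and C2-N4 drops to a single bond.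

What was actually optimised? The saddle point and the minima on both sides were optimised at B3LYP-D3(BJ)/def2-SVP in gas phase, and every other level here is a single point on those geometries. Two questions stay open. How high is the barrier at each level, and how far does each number lie from that of the geometry's own level?

Unless something else is named, an energy here is an electronic energy at B3LYP-D3(BJ)/def2-SVP in the gas phase and a barrier is counted from the separated molecules. The geometry's own level comes first, and the calculation finds a barrier of 20.2 kcal/mol at B3LYP-D3(BJ)/def2-SVP in the gas phase, in electronic energy, above the separated molecules. The step as a whole comes out with a reaction energy of -28.8 kcal/mol at B3LYP-D3(BJ)/def2-SVP in the gas phase, in electronic energy, between the separate, relaxed molecules of the two sides. What does the dispersion term do to this barrier? At B3LYP-D3(BJ)/def2-SVP, in electronic energy, the D3(BJ) dispersion term lowers the barrier, counted from the separated molecules, by 11.9 kcal/mol. And the level that lacks the term? There the saddle point stands at a barrier of 32.1 kcal/mol at B3LYP/def2-SVP//B3LYP-D3(BJ)/def2-SVP in the gas phase, in electronic energy, above the separated molecules. The step as a whole has a reaction energy of -18.5 kcal/mol at B3LYP/def2-SVP//B3LYP-D3(BJ)/def2-SVP in the gas phase, in electronic energy, between the separate, relaxed molecules of the two sides.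

A different functional comes next, in two basis sets, and each has to be asked separately. The first pairing yields a barrier of 22.2 kcal/mol at M06-2X/6-31G(d)//B3LYP-D3(BJ)/def2-SVP in the gas phase, in electronic energy, above the separated molecules. For the whole step it has a reaction energy of -35.0 kcal/mol at M06-2X/6-31G(d)//B3LYP-D3(BJ)/def2-SVP in the gas phase, in electronic energy, between the separate, relaxed molecules of the two sides. How large is the shift? In electronic energy in the gas phase, the change from B3LYP-D3(BJ)/def2-SVP to M06-2X/6-31G(d)//B3LYP-D3(BJ)/def2-SVP raises the barrier, counted from the separated molecules, by 2.0 kcal/mol. What does the second basis set give? The saddle point now carries a barrier of 25.7 kcal/mol at M06-2X/def2-TZVP//B3LYP-D3(BJ)/def2-SVP in the gas phase, in electronic energy, above the separated molecules. The whole step comes with a reaction energy of -29.3 kcal/mol at M06-2X/def2-TZVP//B3LYP-D3(BJ)/def2-SVP in the gas phase, in electronic energy, between the separate, relaxed molecules of the two sides. The shift needs its own check: in electronic energy in the gas phase, the change from B3LYP-D3(BJ)/def2-SVP to M06-2X/def2-TZVP//B3LYP-D3(BJ)/def2-SVP raises the barrier, counted from the separated molecules, by 5.5 kcal/mol.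

The last functional also comes in two basis sets. The first pairing yields a barrier of 25.6 kcal/mol at ωB97X-D/6-311+G(d,p)//B3LYP-D3(BJ)/def2-SVP in the gas phase, in electronic energy, above the separated molecules. For the whole step it has a reaction energy of -31.6 kcal/mol at ωB97X-D/6-311+G(d,p)//B3LYP-D3(BJ)/def2-SVP in the gas phase, in electronic energy, between the separate, relaxed molecules of the two sides. And the shift? In electronic energy in the gas phase, the change from B3LYP-D3(BJ)/def2-SVP to ωB97X-D/6-311+G(d,p)//B3LYP-D3(BJ)/def2-SVP raises the barrier, counted from the separated molecules, by 5.4 kcal/mol. One pairing remains to be asked, and it brings a barrier of 27.2 kcal/mol at ωB97X-D/def2-TZVP//B3LYP-D3(BJ)/def2-SVP in the gas phase, in electronic energy, above the separated molecules. Its entry for the whole step is a reaction energy of -29.7 kcal/mol at ωB97X-D/def2-TZVP//B3LYP-D3(BJ)/def2-SVP in the gas phase, in electronic energy, between the separate, relaxed molecules of the two sides. What is its shift? In electronic energy in the gas phase, the change from B3LYP-D3(BJ)/def2-SVP to ωB97X-D/def2-TZVP//B3LYP-D3(BJ)/def2-SVP raises the barrier, counted from the separated molecules, by 7.0 kcal/mol.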